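Look at what sits on the ring in `Cc1ccc(-[c:3]2[n:2][n:9](C3CC3)[c:8](=O)[o:5]2)cc1`: C3 carries a tolyl group, N9 a cyclopropyl group, C8 a carbonyl oxygen, and O5 links C3 to C8. N2 stands between C3 and N9. The ring has five members: two carbons, two nitrogens and one oxygen. Now you can read the whole step: `Cc1ccc(-[c:3]2[n:2][n:9](C3CC3)[c:8](=O)[o:5]2)cc1>>Cc1ccc([C:3]#[N+:2][N-:9]C2CC2)cc1.O=[C:8]=[O:5]`. The step drawn here, read from left to right, is a loss of carbon dioxide from a 1,3,4-oxadiazol-2(3H)-one to a nitrile imine. Which bonds have to go? C3-O5 breaks and N9-C8 breaks. The atoms C3, N2 and N9 stay joined as the chain of the nitrile imine, and C8 leaves with O5 and its carbonyl oxygen as carbon dioxide.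

What should this cost you? The forecaster reasoned that losing two ring bonds at once would cost a lot. It reasoned that a nitrile imine would be a high-energy product. The forecaster inferred its barrier from the strong heating that such a fragmentation should need. And the overall energy? The forecaster argued that the new triple bond and carbon dioxide would only partly repay the two lost bonds. It concluded that the step should be uphill.

Before any number, fix the terms: the level is ωB97M-V/def2-TZVP//B3LYP-D3(BJ)/def2-SVP in the gas phase, the energies are given in electronic energy and a barrier is counted from the reactant at its lowest located minimum, unless something else is named. The calculation gives a barrier of 60.4 kcal/mol above the reactant at its lowest located minimum, in electronic energy at ωB97M-V/def2-TZVP//B3LYP-D3(BJ)/def2-SVP in the gas phase. On the barrier: the blind forecast of 37.0 kcal/mol for the barrier in electronic energy above the reactant at its lowest located minimum at ωB97M-V/def2-TZVP//B3LYP-D3(BJ)/def2-SVP in the gas phase came out 23.4 kcal/mol too low.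

Is that the only number you can call the barrier? Keep the same saddle point and change the kind of energy. Zero-point energy comes first, with a barrier of 57.2 kcal/mol above the reactant at its lowest located minimum, in electronic energy with zero-point energy at ωB97M-V/def2-TZVP//B3LYP-D3(BJ)/def2-SVP in the gas phase. Enthalpy brings a barrier of 58.0 kcal/mol above the reactant at its lowest located minimum, in enthalpy at ωB97M-V/def2-TZVP//B3LYP-D3(BJ)/def2-SVP in the gas phase. The free energy of activation is the free-energy difference between the saddle point and the reactant, the quantity that enters a rate expression. Here you read a barrier of 55.0 kcal/mol above the reactant at its lowest located minimum, in free energy (harmonic, 1 atm) at ωB97M-V/def2-TZVP//B3LYP-D3(BJ)/def2-SVP in the gas phase. The low modes come next, with a barrier of 56.0 kcal/mol above the reactant at its lowest located minimum, in free energy (low modes after Grimme, 1 atm) at ωB97M-V/def2-TZVP//B3LYP-D3(BJ)/def2-SVP in the gas phase. Then the standard state gives a barrier of 55.0 kcal/mol above the reactant at its lowest located minimum, in free energy (harmonic, 1 M) at ωB97M-V/def2-TZVP//B3LYP-D3(BJ)/def2-SVP in the gas phase. With both changes you have a barrier of 56.0 kcal/mol above the reactant at its lowest located minimum, in free energy (low modes after Grimme, 1 M) at ωB97M-V/def2-TZVP//B3LYP-D3(BJ)/def2-SVP in the gas phase.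

What about the method? Keeping the structures of the saddle point and of the minima on both sides as B3LYP-D3(BJ)/def2-SVP gave them, the barrier in electronic energy above the reactant at its lowest located minimum in the gas phase is 54.6 kcal/mol at B3LYP-D3(BJ)/def2-SVP, 62.7 kcal/mol at M06-2X/6-31G(d), 61.9 kcal/mol at ωB97X-D/def2-SVP and 60.4 kcal/mol at ωB97M-V/def2-TZVP. Take the first comparison: set against B3LYP-D3(BJ)/def2-SVP, M06-2X/6-31G(d)//B3LYP-D3(BJ)/def2-SVP raises the barrier, counted from the reactant at its lowest located minimum, by 8.1 kcal/mol; both barriers are in electronic energy in the gas phase. Now the second: set against B3LYP-D3(BJ)/def2-SVP, ωB97X-D/def2-SVP//B3LYP-D3(BJ)/def2-SVP raises the barrier, counted from the reactant at its lowest located minimum, by 7.3 kcal/mol; both barriers are in electronic energy in the gas phase.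

Where does a surrounding medium come in? At B3LYP-D3(BJ)/def2-SVP, in electronic energy, a conductor-like polarizable continuum model of acetonitrile in place of the gas phase lowers the barrier, counted from the reactant at its lowest located minimum, by 4.7 kcal/mol. Stay with the same solvent and change the model: at B3LYP-D3(BJ)/def2-SVP, in electronic energy, the SMD (solvation model based on density) continuum model of acetonitrile in place of the gas phase lowers the barrier, counted from the reactant at its lowest located minimum, by 4.0 kcal/mol. Then you have the other solvent, again with two models: at B3LYP-D3(BJ)/def2-SVP, in electronic energy, a conductor-like polarizable continuum model of toluene in place of the gas phase lowers the barrier, counted from the reactant at its lowest located minimum, by 2.5 kcal/mol; at B3LYP-D3(BJ)/def2-SVP, in electronic energy, the SMD (solvation model based on density) continuum model of toluene in place of the gas phase lowers the barrier, counted from the reactant at its lowest located minimum, by 2.0 kcal/mol.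

Where does the step lead? The path shows a 47.5 kcal/mol reaction energy between the minima at the two ends of the path, in electronic energy at ωB97M-V/def2-TZVP//B3LYP-D3(BJ)/def2-SVP in the gas phase. The geometry's method gives a 41.5 kcal/mol reaction energy between the minima at the two ends of the path, in electronic energy at B3LYP-D3(BJ)/def2-SVP in the gas phase. The calculation finds a 51.9 kcal/mol reaction energy between the separate, relaxed molecules of the two sides, in electronic energy at ωB97M-V/def2-TZVP//B3LYP-D3(BJ)/def2-SVP in the gas phase. The blind forecast of 16.0 kcal/mol for the reaction energy in electronic energy between the separate, relaxed molecules of the two sides at ωB97M-V/def2-TZVP//B3LYP-D3(BJ)/def2-SVP in the gas phase came out 35.9 kcal/mol too low.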